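Could you take me through this step atom by atom, and tell me what its barrier comes to in two kinds of calculation?

Take the drawing and read the groups around the reacting atoms: `C[BH-:6](C)[O+:3]=[C:9](C)c1ccoc1>>C[B:6](C)[O:3][C@H:9](C)c1ccoc1`. As drawn, from left to right, this step is a hydride shift from boron to carbon in the Lewis adduct of a borane and a carbonyl compound.

Boron B6 carries two methyl groups and the hydrogen H6, and it is also joined to O3, which makes four bonds at boron and a formal negative charge on it. O3 is bonded to B6, has a double bond to C9, and bears the formal positive charge. C9 carries a methyl group and a furan ring. That ring has five members, four carbons and one oxygen, and it is joined to C9 through a ring carbon that is not bonded to the ring oxygen. The furan ring and the methyl groups stay as they are from left to right.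

Now the changes between the named atoms. H6 leaves boron and arrives at carbon: the B6-H6 bond breaks and the H6-C9 bond forms, in the same step. The C9-O3 bond drops to a single bond. O3 stays attached to both B6 and C9.

In the product, C9 is a saturated carbon with four different groups, namely the former H6, O3, the methyl group and the furan ring, and it is drawn with one defined configuration. B6 now has three bonds, and the formal charges on B6 and O3 are gone.

Both barriers are electronic energies in the gas phase, counted from the reactant at its lowest located minimum, on geometries from B3LYP-D3(BJ)/def2-SVP. This step's barrier is 14.8 kcal/mol at B3LYP/def2-SVP and 13.0 kcal/mol at B3LYP-D3(BJ)/def2-SVP: it moves by -1.8 kcal/mol. The class's own record, 151 steps computed alike: a median move of -1.0 kcal/mol, eight of ten from -1.8 kcal/mol to -0.5 kcal/mol: this step lies at the lower edge of that span. The barrier at B3LYP/def2-SVP with the class's median added came within 0.8 kcal/mol of the barrier at B3LYP-D3(BJ)/def2-SVP in eight of ten or more of these steps: allow for as much on a next step of the class. For this step too the sum came within the allowance: 13.8 kcal/mol, 0.8 kcal/mol from its barrier at B3LYP-D3(BJ)/def2-SVP; without the median added the miss is 1.8 kcal/mol; this step is one of the 151 steps counted.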